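Begin at the reactant end, with two separate molecules: `COC(=O)C[N:7]=[N+:2]=[N-:3].C[N:1]=[C:5]=O>>COC(=O)C[n:7]1[n:2][n:3][n:1](C)[c:5]1=O`. As drawn, from left to right, this step is a 1,3-dipolar cycloaddition of an organic azide to an isocyanate. Trust nothing here that the drawing cannot show. In the azide `COC(=O)C[N:7]=[N+:2]=[N-:3]`, N7 carries the methylene group of the methyl ester, N2 bears the formal positive charge and N3 the formal negative one. In the isocyanate `C[N:1]=[C:5]=O`, N1 carries a methyl group and is double-bonded to C5, which also holds a doubly bonded oxygen.

Two new bonds must form: N7-C5 and N3-N1. Each joins a nitrogen of the azide to an atom of the isocyanate: N7 goes to the carbon C5, N3 to the nitrogen N1. Read off the product `COC(=O)C[n:7]1[n:2][n:3][n:1](C)[c:5]1=O`, that makes a ring of five atoms, N7, N2, N3, N1 and C5, with the oxygen still on C5 and the methyl group still on N1. The ring also takes in N7-N2, N2-N3 and C5-N1, bonds that the two molecules bring with them. No hydrogen moves and no atom leaves: every atom of both molecules is found again in the product.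

Energies and distances are absent from a drawing; those have to come from the calculation. Two conventions govern them. Unless something else is named, an energy here is an electronic energy at B3LYP-D3(BJ)/def2-SVP in the gas phase and a barrier is counted from the complex of the two partners. Bond orders are Wiberg bond orders in the IAO basis.

Take the pairs N7 and C5, N3 and N1: how far apart do they stand partway up the climb? 24% of the way along the stretch of the path in which the bonds change, the electronic energy at B3LYP-D3(BJ)/def2-SVP in the gas phase lies 25.8 kcal/mol above the complex of the two partners; N7-C5 measures 1.99 Å (bond order 0.28), N3-N1 measures 2.52 Å (0.07). The path runs in one stage.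

Where on the stretch of changing bonds does the transition state lie? 39% of the stretch of the path in which the bonds change lies before the transition state. How does that transition state look by the bond orders of N7-C5 and N3-N1? The two forming bonds have made 31% of their change in bond order at the transition state, on average: by that measure (under 40% early, over 60% late) it is early; where it lies on the way, in per cent of the stretch, is another measure. How high is that transition state? The calculation assigns it a barrier that comes to 29.2 kcal/mol in electronic energy above the complex of the two partners at B3LYP-D3(BJ)/def2-SVP in the gas phase. Beside it stands a barrier that comes to 30.3 kcal/mol in electronic energy above the complex of the two partners at ωB97M-V/def2-TZVP//B3LYP-D3(BJ)/def2-SVP in the gas phase.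

Beyond the transition state, what has become of N7-C5 and N3-N1? 51% of the way along the stretch of the path in which the bonds change, the electronic energy at B3LYP-D3(BJ)/def2-SVP in the gas phase lies 26.7 kcal/mol above the complex of the two partners; N7-C5 measures 1.66 Å (bond order 0.66), N3-N1 measures 2.20 Å (0.38). The point at 51% of that stretch is not the path's end: its energy stands 49.9 kcal/mol above the minimum at the product end of the path. For the step as a whole, the calculation reports a reaction energy that comes to -23.2 kcal/mol in electronic energy between the minima at the two ends of the path at B3LYP-D3(BJ)/def2-SVP in the gas phase.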